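`c1ccc([N+:4](=[CH2:7])[O-:6])cc1.NC(=O)[CH:2]=[CH2:1]`

A phenyl group sits on N4 and a carbamoyl group on C2 in the reaction as drawn: `c1ccc([N+:4](=[CH2:7])[O-:6])cc1.NC(=O)[CH:2]=[CH2:1]>>NC(=O)[C@H:2]1[CH2:7][N:4](c2ccccc2)[O:6][CH2:1]1`. As drawn, from left to right, this step is a 1,3-dipolar cycloaddition of a nitrone to an alkene. In `[CH2:7]=[N+:4]([O-:6])c1ccccc1`, N4 carries a formal positive charge and is bonded to three atoms: a carbon of the phenyl group, O6, which bears a formal negative charge, and C7, a methylene end joined to N4 by a double bond. In `[CH2:1]=[CH:2]C(N)=O`, the carbon-carbon double bond joins C2, which bears one hydrogen and the carbamoyl group, to C1, a methylene end. The new bond C7-C2 forms between the methylene end of the nitrone and the substituted carbon of the alkene. The new bond O6-C1 forms between the oxygen of the nitrone and the methylene end of the alkene. C7-N4 drops to a single bond, and C2-C1 drops to a single bond. In `NC(=O)[C@@H:2]1[CH2:1][O:6][N:4](c2ccccc2)[CH2:7]1`, N4 and O6 carry no formal charge, and a five-membered ring runs through C2, C7, N4, O6 and C1. C2 is drawn with one defined configuration. Every barrier is taken from the separated molecules; no structure was relaxed in a solvent model: each such model acts on the gas-phase geometries as they are; every barrier here is an electronic energy at B3LYP-D3(BJ)/def2-SVP. This step's numbers are for its exo transition state. For this step a barrier of 4.8 kcal/mol in a conductor-like polarizable continuum model of acetonitrile stands beside one of 3.7 kcal/mol in the SMD (solvation model based on density) continuum model of acetonitrile, a shift of -1.1 kcal/mol with the change of model. Across the 513 steps counted in this class, the shifts centre on a median of -0.6 kcal/mol, with eight of ten inside -1.0 kcal/mol to -0.1 kcal/mol; this step is one of the counted; it lies below that span. Should a further step of the class come up, take 0.6 kcal/mol off its barrier in the conductor-like model of acetonitrile to estimate the one in the SMD model of acetonitrile, in most cases within 0.5 kcal/mol, the span's greatest distance from the median; such a margin leaves each model's own error aside; with 0.5 kcal/mol of margin on 0.6 kcal/mol, eight cases of ten share the sign of the shift, while its size runs from -1.0 kcal/mol to -0.1 kcal/mol. Taking this step as the case, 4.8 kcal/mol less 0.6 kcal/mol is 4.2 kcal/mol; computed in the SMD model of acetonitrile, the barrier is 3.7 kcal/mol; the gap, 0.5 kcal/mol, lies inside the margin; with nothing taken off the gap would be 1.1 kcal/mol; a step past the span's end nearer the median may still be inside the margin, which goes by the longer side.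

How often such an estimate holds was counted on some computed cases of the class; for further cases it may hold less often.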